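Question: what does "the barrier" mean for this one step, and which numbers can be quoted for its single saddle point?

In `COc1ccccc1[S@:1](=O)[O:2][CH2:9][C:7](C)=[CH2:3]>>COc1ccccc1[S:1](=O)([CH2:3][C:7](C)=[CH2:9])=[O:2]`, the bond C3-S1 has to form and the bond C9-O2 has to break. As drawn, from left to right, this step is a [2,3] rearrangement of an allyl sulfinate to an allyl sulfone.

Read the left side atom by atom. S1 carries the aromatic ring with its methoxy group, an oxo oxygen and O2. O2 leads to the methylene carbon C9, and C9 is joined to C7, which bears a methyl group and a double bond to the terminal carbon C3. On the right side, sulfur holds the opposite end of the allyl unit: C3 is now the carbon on S1, and C9 is the new alkene terminus. C7-C9 rises to a double bond, and C3-C7 drops to a single bond. O2 stays on sulfur, and O2-S1 rises to a double bond. S1 is drawn as a stereocentre on the left; on the right it holds two doubly bonded oxygens and the stereocentre is gone. The atoms S1, O2, C9, C7 and C3 form a chain, and the new bond C3-S1 closes it into a ring of five atoms at the transition state.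

Three things are open. How high is the saddle point above the reactant? How does that figure respond when the method changes and the structures stay the same? Where does the step lead?

Unless the sentence names something else, read every energy as electronic energy at ωB97M-V/def2-TZVP on geometries from B3LYP-D3(BJ)/def2-SVP in the gas phase and every barrier as measured from the reactant at its lowest located minimum. The calculation gives the step a barrier that comes to 39.5 kcal/mol in electronic energy above the reactant at its lowest located minimum at ωB97M-V/def2-TZVP//B3LYP-D3(BJ)/def2-SVP in the gas phase.

Now the method alone is varied. Level after level on the same structures (the saddle point and the minima on both sides, from B3LYP-D3(BJ)/def2-SVP), the barrier in electronic energy above the reactant at its lowest located minimum in the gas phase reads 38.7 kcal/mol at B3LYP-D3(BJ)/def2-SVP, 40.6 kcal/mol at PBE0-D3(BJ)/def2-SVP, 42.4 kcal/mol at ωB97X-D/6-311+G(d,p), 38.4 kcal/mol at ωB97X-D/def2-TZVP and 39.5 kcal/mol at ωB97M-V/def2-TZVP.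

Each of these can be held against the level that supplied the geometries. With B3LYP-D3(BJ)/def2-SVP as the reference, PBE0-D3(BJ)/def2-SVP//B3LYP-D3(BJ)/def2-SVP gives a barrier, counted from the reactant at its lowest located minimum, that is 1.9 kcal/mol higher, in electronic energy in the gas phase. The same comparison continues with the two basis sets of the next method. With B3LYP-D3(BJ)/def2-SVP as the reference, ωB97X-D/6-311+G(d,p)//B3LYP-D3(BJ)/def2-SVP gives a barrier, counted from the reactant at its lowest located minimum, that is 3.7 kcal/mol higher, in electronic energy in the gas phase. With B3LYP-D3(BJ)/def2-SVP as the reference, ωB97X-D/def2-TZVP//B3LYP-D3(BJ)/def2-SVP moves the barrier, counted from the reactant at its lowest located minimum, by no more than 0.3 kcal/mol, in electronic energy in the gas phase: the two values count as about the same.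

There remains the far end of the path. The step has a reaction energy of 3.5 kcal/mol in electronic energy between the minima at the two ends of the path at B3LYP-D3(BJ)/def2-SVP in the gas phase. The same step has a reaction energy of -10.0 kcal/mol in electronic energy between the minima at the two ends of the path at ωB97M-V/def2-TZVP//B3LYP-D3(BJ)/def2-SVP in the gas phase.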